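Picture yourself in the forecaster's seat. What could it see? Two drawn reactants, `C=[C:8]=[CH2:9]` and `CO[N:2]([C:3](=O)O)[CH3:1]`, two drawn products, `C=[C:8]([C:3](=O)O)[CH3:9]` and `CO[N:2]=[CH2:1]`, and the bonds that change. What could it not see? Any number of the calculation: no length, no bond order, no energy.

Read the drawings with me. In the reactant, H1 sits on the methyl carbon C1, C1 is bonded to N2, and N2 carries the carboxyl carbon C3 as well as a methoxy group. In the allene, C8 is the middle carbon and C9 a methylene end. In the products, the former H1 is bonded to C9, which is now a methyl carbon, and C3 is bonded to C8. So C9-H1 forms and C3-C8 forms, while C1-H1 breaks and N2-C3 breaks. C1-N2 rises to a double bond, and C9-C8 drops to a single bond. Count the reacting atoms round: N2, C1, H1, C9, C8, C3. They form a ring of six atoms at the transition state.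

How did the forecaster go on from there? The forecaster reasoned that the allene should take up the two groups readily. It thought the methoxy oxygen would support the new carbon-nitrogen double bond. Against that, the forecaster argued that giving up a carbon-nitrogen single bond and a carbon-hydrogen bond in a neutral closed-shell molecule should be costly, so it expected a barrier above that of an ordinary ene reaction. The forecaster judged that the reaction would release some energy, and it concluded that the transition state should therefore be central. For the hydrogen, the forecaster pictured H1 closer to its old carbon C1 than to its new carbon C9.

Bond orders (Wiberg, IAO basis) and IAO charges are ours, at B3LYP-D3(BJ)/def2-SVP on the geometries of the RGD1 data set. The saddle point and the energies are that set's own: electronic energies at B3LYP-D3/TZVP in the gas phase, each side as the set optimised it, each molecule on its own. The set assigned the saddle point to this reaction with a trained classifier, and it reports no path followed from it at a DFT level.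

Where is the hydrogen at the saddle point? On the side of the allene, the optimised structure has C9-H1 measuring 1.25 Å at the transition state. For this new bond, the forecast of 1.45 Å for C9-H1 was 0.20 Å too long. Now look across to the methyl carbon, where you find C1-H1 measuring 1.50 Å. The forecast of 1.35 Å for C1-H1 was 0.15 Å too short, which counts as a hit. Still, the guess that H1 would sit closer to C1 than to C9 does not hold.

And the two heavy-atom bonds of the ring? The same structure shows C3-C8 measuring 2.14 Å and N2-C3 measuring 1.48 Å.

Lengths are one way to read a saddle point; bond orders are another. For the two bonds to hydrogen you get a bond order of 0.61 for C9-H1 and a bond order of 0.33 for C1-H1. As shares of the whole change: C9-H1 has made 65% of its change in bond order, and C1-H1 has made 65% of its change in bond order. The two bonds at C3 come with a bond order of 0.32 for C3-C8 and a bond order of 0.89 for N2-C3. Their shares: C3-C8 has made 33% of its change in bond order, and N2-C3 has made 20% of its change in bond order. The two bonds that only change their order stand at a bond order of 1.31 for C1-N2 and a bond order of 1.31 for C9-C8.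

How does the hydrogen transfer compare with the transfer of the carboxyl group? C9-H1 is further along than C3-C8 at the transition state, and at the transition state, N2-C3 is less advanced than C1-H1. One figure for this spread is a synchronicity of 0.72 at the transition state. Over the whole ring, the four forming and breaking bonds have made 46% of their change in bond order on average at the transition state. On the place of the saddle point between the two sides, the blind forecast that the transition state would be central holds: the transition state is central.

That leaves the energies. What does the reaction give back? Between the two sides the calculation finds a -19.4 kcal/mol reaction energy. For the back reaction there is a 75.6 kcal/mol reverse barrier above the separate products. In the forward direction, the one you were asked about, the data set has a 56.2 kcal/mol barrier above the separate reactants. As for the height, the blind forecast of 42.0 kcal/mol for the barrier was 14.2 kcal/mol too low.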